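The bonds to be made and broken are named by the atom labels of `C[n:7]1[n:1][c:6](-c2ccc(C#N)cc2)[o:3][c:4]1=O>>C[N-:7][N+:1]#[C:6]c1ccc(C#N)cc1.O=[C:4]=[O:3]`. As drawn, from left to right, this step is a loss of carbon dioxide from a 1,3,4-oxadiazol-2(3H)-one to a nitrile imine.

The reactant is a five-membered ring built from N7, N1, C6, O3 and C4. N7 carries a methyl group and is bonded to N1 and to C4. N1 bears no substituent and is joined to C6 by the ring's drawn carbon-nitrogen double bond. C6 carries a phenyl ring with a cyano group para to C6, and it is also bonded to the ring oxygen O3. C4 is the carbonyl carbon of the ring: it bears an exocyclic oxygen and stands between O3 and N7.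

C6-O3 and N7-C4 are the two bonds that break, and no new bond forms between atoms that were apart. These two ring bonds share no atom, and their loss divides the ring into two fragments. One fragment is the chain of N7, N1 and C6, with the methyl group still on N7 and the cyanophenyl group still on C6. In this chain C6-N1 rises to a triple bond, N1 now bears a positive formal charge and N7 a negative one. N1-N7 is drawn as a single bond on both sides of the arrow. The other fragment is C4 with O3 and the exocyclic oxygen: C4-O3 rises to a double bond, and C4 now bears two double bonds in a linear molecule of carbon dioxide.

Gas phase, electronic energies, barriers from the reactant at its lowest located minimum; the geometries come from B3LYP-D3(BJ)/def2-SVP. -2.7 kcal/mol: by so much this step's barrier moves from B3LYP-D3(BJ)/def2-SVP, 55.7 kcal/mol, to B3LYP-D3(BJ)/def2-TZVP, 53.0 kcal/mol. Over 54 steps of the class, computed alike, that change has a median of -2.6 kcal/mol; its middle eight tenths run from -3.3 kcal/mol to -2.5 kcal/mol: this step lies inside that span. For a next step of this class computed alike: add the class's median to the barrier at B3LYP-D3(BJ)/def2-SVP and allow for 0.7 kcal/mol: in eight of ten or more of these steps the sum lay that near the barrier at B3LYP-D3(BJ)/def2-TZVP. This step's own sum, 53.1 kcal/mol, misses its barrier at B3LYP-D3(BJ)/def2-TZVP by 0.1 kcal/mol: within the allowance; with nothing added the two barriers lie 2.7 kcal/mol apart; this step is itself among the 54 steps counted. B3LYP-D3(BJ)/def2-TZVP puts this step's barrier too low: on the same geometries ωB97M-V/def2-TZVP gives 62.5 kcal/mol.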